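`C[C:5](=[O:7])[N:6](c1ccc(C(F)(F)F)cc1)[SiH3:9]`

The bonds to be made and broken lie among the labelled atoms Si9, N6, C5 and O7 of `C[C:5](=[O:7])[N:6](c1ccc(C(F)(F)F)cc1)[SiH3:9]>>C/[C:5]([O:7][SiH3:9])=[N:6]\c1ccc(C(F)(F)F)cc1`. The step drawn here, read from left to right, is a 1,3-shift of a silyl group from nitrogen to oxygen. The reactant `C[C:5](=[O:7])[N:6]([SiH3:9])c1ccc(C(F)(F)F)cc1` is an acetamide whose nitrogen carries no hydrogen. N6 has three neighbours: the carbonyl carbon C5, the silicon Si9 and one carbon of an aromatic ring. That ring is a benzene ring of six carbons, and it carries a trifluoromethyl group para to N6. Si9 bears three hydrogens, and N6 is its one further neighbour. C5 bears a methyl group, is joined to N6 by a single bond and is joined to O7 by a double bond. O7 has C5 as its sole neighbour and carries no group of its own. Reactant and product are isomers: one molecule stands on each side of the arrow, and no other species is drawn. Four bonds change among the four labelled atoms. Si9-O7 forms and Si9-N6 breaks. N6-C5 rises to a double bond, and C5-O7 drops to a single bond. The methyl group, the aromatic ring and the trifluoromethyl group take part in none of these changes. The product `C/[C:5](=[N:6]\c1ccc(C(F)(F)F)cc1)[O:7][SiH3:9]` has as its new bonds a silicon-oxygen single bond and a carbon-nitrogen double bond. In it, O7 bears Si9 and C5, N6 bears the aromatic ring and a double bond to C5, and C5 bears the methyl group, O7 and N6. Gas phase, electronic energies, barriers from the reactant at its lowest located minimum; the geometries come from B3LYP-D3(BJ)/def2-SVP. At B3LYP/def2-SVP this step's barrier is 10.6 kcal/mol, at B3LYP-D3(BJ)/def2-SVP 11.8 kcal/mol: a move by +1.2 kcal/mol. For that change the class's median is +1.0 kcal/mol over 77 steps computed alike; eight of ten lie between +0.5 kcal/mol and +1.5 kcal/mol; this step lies inside that span. The barrier at B3LYP/def2-SVP with the class's median added came within 0.5 kcal/mol of the barrier at B3LYP-D3(BJ)/def2-SVP in eight of ten or more of these steps: allow for as much on a next step of the class. For this step the sum is 11.6 kcal/mol and the barrier at B3LYP-D3(BJ)/def2-SVP 11.8 kcal/mol: 0.2 kcal/mol apart, within the allowance.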